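Question: from the drawn structures alone, how high is the barrier for the shift of the cyano group in `C/[N:8]=[C:2](\O)[CH:1](O)[C:7]#N>>C[N:8]([C:7]#N)/[C:2](O)=[CH:1]/O`, how long are the two changing bonds at the saddle point, and where does the transition state lie between the two sides?

The forecaster could see the two structures, the list of bonds that change, and the setting of the calculation; it could see none of the calculation's numbers. What the drawings show is this. In the reactant `C/[N:8]=[C:2](\O)[CH:1](O)[C:7]#N` the cyano carbon C7 is bonded to C1, which also carries a hydroxyl group and a hydrogen. C1 is bonded to C2, which bears the second hydroxyl group and is doubly bonded to N8, the nitrogen that carries the methyl group. In the product `C[N:8]([C:7]#N)/[C:2](O)=[CH:1]/O` the cyano group is bonded to N8. The bond N8-C7 forms and the bond C1-C7 breaks. The bond C1-C2 rises to a double bond, and the bond C2-N8 drops to a single bond. The reacting atoms C1, C2, N8 and C7 make a ring of four atoms at the transition state.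

The forecaster pictured C7 partly bonded to both C1 and N8 in this four-centred arrangement. It reasoned that positive charge would build at C1 when the bond to the cyano group stretches, and that the hydroxyl oxygen and the neighbouring fragment around C2 would spread this charge. The forecaster thought that the cyano carbon could take up negative charge. The transition state was expected to be polar, close to a contact pair of a cation and a cyanide fragment. The forecaster inferred that both partial bonds would be stretched, with the breaking bond expected to be a little longer than the forming one. The forecaster judged the product to be about as stable as the reactant, so it expected a transition state that is neither early nor late. On the barrier, the forecaster argued that four-centred shifts of a small group should be costly even with polar help.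

The saddle point and the energies are the RGD1 data set's: electronic energies at B3LYP-D3/TZVP in the gas phase, each side as the set optimised it. The set assigned the saddle point to this reaction with a trained classifier and reports no path followed from it at a DFT level. Bond orders (Wiberg, IAO basis) and IAO charges are ours, at B3LYP-D3(BJ)/def2-SVP on the set's geometries.

The geometry comes before the energies. The saddle point shows 1.48 Å for N8-C7 and 1.89 Å for C1-C7 at the transition state. The bond orders there describe the same ring: the calculation gives an N8-C7 bond order of 0.86 and a C1-C7 bond order of 0.51. Around the other side of the ring it gives a C1-C2 bond order of 1.11 and a C2-N8 bond order of 1.43. On how far each of the two has come: N8-C7 has made 72% of its change in bond order, and C1-C7 has made 50% of its change in bond order. On the two compared: at the transition state, N8-C7 is further along than C1-C7. On their mean: the two forming and breaking bonds have made 61% of their change in bond order on average at the transition state. The calculation also gives a synchronicity of 0.82 at the transition state. For the charges on three atoms of the ring the calculation gives C7 with a charge of 0.12 e at the transition state, C1 with a charge of -0.11 e and N8 with a charge of -0.10 e. The forecast of positive charge at C1 and negative charge at C7, as in a cation-cyanide pair, does not hold.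

Now the energies. For the forward direction the calculation gives a barrier above the reactant that comes to 56.8 kcal/mol. Between the two sides it gives an 8.6 kcal/mol reaction energy. At this level it puts the product higher in energy, relative to the reactant, than the forecaster expected. For the way back it gives a reverse barrier above the product that comes to 48.1 kcal/mol.

The verdicts, item by item. On the forming bond: the blind forecast of 2.15 Å for N8-C7 at the transition state came out 0.67 Å too long. On the breaking bond: the forecast of 2.25 Å for C1-C7 came out 0.36 Å too long. On the place of the transition state: the blind forecast that the transition state would be central does not hold: the transition state is late. On the height of the barrier: the blind forecast of 32.0 kcal/mol for the barrier came out 24.8 kcal/mol too low.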